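Study notes, starting at the reactant end of the path, with the open chain and all its bonds as drawn. The reaction: `COc1cccc(/[C:1]([CH:7]=[CH2:3])=[CH:8]/[CH:9]=[C:6]=O)c1>>COc1cccc([C:1]2=[CH:7][CH2:3][C:6](=O)[CH:9]=[CH:8]2)c1`.

The step drawn here, read from left to right, is a six-electron ring closure of a dienylketene to a cyclohexa-2,4-dienone.

Reading the left side, `[CH2:3]=[CH:7]/[C:1](=[CH:8]\[CH:9]=[C:6]=O)c1cccc(OC)c1`, atom by atom. The aryl ring with its methoxy group hangs on C1. C1 also carries the vinyl arm, where C7 is double-bonded to the methylene end C3. C1 is double-bonded to C8, C8 is joined to C9 by a single bond, and C9 is double-bonded to C6, the ketene carbon, which holds the oxygen by a double bond of its own. Walked from one end, the chain runs C3, C7, C1, C8, C9, C6.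

The right side, `COc1cccc([C:1]2=[CH:7][CH2:3][C:6](=O)[CH:9]=[CH:8]2)c1`, holds a six-membered ring besides the aryl ring. C3 and C6 are the ends of the chain, so the bond that forms is C6-C3. In the drawn product C3 is a ring methylene and C6 a ring carbonyl carbon. The drawing then moves the double bonds around the ring: C7-C3 drops to a single bond, C1-C7 rises to a double bond, C8-C1 drops to a single bond, C9-C8 rises to a double bond, and C6-C9 drops to a single bond. The aryl group stays on C1 throughout.

Conventions for these notes: energies are given in electronic energy at B3LYP-D3(BJ)/def2-SVP in the gas phase, unless something else is named, and a barrier is counted from the minimum at the reactant end of the path. For the bonds, the bond orders are of Wiberg's kind, in the IAO basis.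

Start with the two chain ends, C3 and C6. In the calculation, 6% into the stretch of the path in which the bonds change, the electronic energy at B3LYP-D3(BJ)/def2-SVP in the gas phase stands at 3.4 kcal/mol above the minimum at the reactant end of the path; C6-C3 is 2.53 Å long (bond order 0.08).

The path has a single stage. Where does the transition state lie? The transition state comes at 39% of the stretch of the path in which the bonds change. Is that point early or late? Judged by how far the bond changes have come, the transition state is early.

How high is that saddle point? It comes with a barrier of 6.8 kcal/mol in electronic energy above the minimum at the reactant end of the path at B3LYP-D3(BJ)/def2-SVP in the gas phase. Beside it stands a barrier of 10.6 kcal/mol in electronic energy above the minimum at the reactant end of the path at ωB97M-V/def2-TZVP//B3LYP-D3(BJ)/def2-SVP in the gas phase.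

Now C6-C3 alone. Where along the stretch is this bond half changed? C6-C3 is half changed at 55% of the stretch of the path in which the bonds change.

Back to C3 and C6 for one more look. 77% into the stretch of the path in which the bonds change, the electronic energy at B3LYP-D3(BJ)/def2-SVP in the gas phase stands at 8.5 kcal/mol below the minimum at the reactant end of the path; C6-C3 is 1.82 Å long (bond order 0.77). The point at 77% of that stretch is not the path's end: its energy stands 20.0 kcal/mol above the minimum at the product end of the path. The step carries a reaction energy of -28.5 kcal/mol in electronic energy between the minima at the two ends of the path at B3LYP-D3(BJ)/def2-SVP in the gas phase.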